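How far apart are the two barriers given for this step, and what margin do I keep for a further step of its class: `C[C:1]([C:2](=O)[OH:4])=[CH2:5]>>C[C:1](=[C:2]=O)[CH2:5][OH:4]`?

Start with the ring of four reacting atoms at the saddle point: C1, C2, O4 and C5, in that order round the ring. A carbon-oxygen bond forms, a carbon-oxygen bond breaks, a carbon-carbon single bond becomes a double bond and a carbon-carbon double bond becomes a single bond: this pattern the step shares with the other members of its class, steps that start from one molecule, all from two public data sets, all recomputed at one level. For the class it counts which bonds change and which of them share an atom, nothing else in the molecule; no member has more than 10 non-hydrogen atoms.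

The reactant is methacrylic acid. C1 carries a methyl group, stands in a double bond to the terminal methylene carbon C5, and is singly bonded to the carboxyl carbon C2. C2 carries two oxygens: a carbonyl oxygen, unlabelled in the drawing, and the hydroxyl oxygen O4, which bears the acid's hydrogen. C5 bears two hydrogens. The oxygen O4 exchanges one carbon partner for another: C2-O4 breaks, and C5-O4 is the new bond. C1-C5 drops to a single bond, and C2-C1 rises to a double bond. The product is a ketene: C2 stands between two double bonds, one to C1 and one to its oxygen, and C5, now a hydroxymethyl carbon, bears O4 with its hydrogen.

Measured from the minimum at the reactant end of the path, the two barriers share one level, B3LYP-D3(BJ)/def2-SVP, which also gave geometries and harmonic frequencies; the gas counts as ideal, 1 atm, 298.15 K; in this class one molecule passes through the saddle point. To reach a free energy of activation the electronic barrier is corrected for zero-point energy, for thermal enthalpy and, through minus the temperature times its change, for entropy. This step's barrier is 67.9 kcal/mol in electronic energy and 66.0 kcal/mol in free energy: a correction of -1.9 kcal/mol. Among 284 steps of this class the correction runs from -3.3 kcal/mol to -0.7 kcal/mol in four cases of five, with -2.2 kcal/mol as its median; the step told here lies inside that range. An estimate for a further step of the class: its electronic barrier with 2.2 kcal/mol taken off, give or take 1.5 kcal/mol; at least four counted steps in five bear that out. Here: 65.7 kcal/mol with the median correction, 66.0 kcal/mol by the calculation: 0.3 kcal/mol apart, inside the margin.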